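Look at the reactant `C=[C:8]([O:5]N)[N:1](C)[CH2:4]C` with me. The forecaster reasoned that the reacting atoms would close a four-membered ring at the saddle point. It pictured the ethyl carbon held between nitrogen and oxygen from one side. To the forecaster, such an arrangement should be electronically disfavoured, and it argued that there would be no room for inversion at the migrating carbon.

What can you read off the drawing yourself? C4 is the methylene carbon of the ethyl group on N1. N1 also bears a methyl group and is bonded to C8. C8 carries a terminal methylene group and O5, and O5 carries an amino group. The products are `C[CH2:4][O:5]N` and `C=[C:8]=[N:1]C`. Between the two sides, C4-O5 forms, C4-N1 breaks and C8-O5 breaks. The atoms C4, N1, C8 and O5 make up the ring of four.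

How did the forecaster get to a barrier? The forecaster thought that a primary carbon could do little to stabilise positive or radical character. It reasoned that the oxygen would be a poor nucleophile, since its lone pairs were mistakenly thought to be tied up by the neighbouring amino nitrogen, which in fact has a lone pair of its own and is no π acceptor. The forecaster judged the products unfavourable, and it expected the barrier to be high on these grounds.

And the geometry? The forecaster argued that the ring of four would force both partial bonds at the migrating carbon to be long, and it guessed them equal in length. The forecaster concluded that the transition state should be central.

Now to the calculation, geometry to begin with. At the saddle point the calculation gives 2.03 Å for C4-O5 and 2.36 Å for C4-N1 and 1.47 Å for C8-O5 at the transition state. How far has each bond come? A word on definitions: the bond orders are of Wiberg's kind, in the IAO basis and the charges are IAO charges, at B3LYP-D3(BJ)/def2-SVP on the data set's geometries. The calculation gives a bond order of 0.36 for C4-O5 at the transition state and a bond order of 0.33 for C4-N1. For the two bonds that break, the bond order of C8-O5 at the transition state, 0.83, is larger than that of C4-N1, 0.33. On the shares of change: C4-O5 has made 37% of its change in bond order at the transition state, C4-N1 has made 66% of its change in bond order, and C8-O5 has made 17% of its change in bond order. You may set two of these side by side: at the transition state, C4-N1 is further along than C4-O5. Over the set, the three forming and breaking bonds have made 40% of their change in bond order on average at the transition state. The fourth bond of the ring is N1-C8, and for it the calculation gives a bond order of 1.42 for N1-C8.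

Where does the charge sit? The calculation gives N1 with a charge of -0.40 e and C8 with a charge of 0.27 e.

How high is the saddle point? A convention is needed here: unless something else is named, an energy here is an electronic energy at B3LYP-D3/TZVP in the gas phase, and a barrier is counted from the reactant as the data set optimised it on its own. The energies are the RGD1 data set's own, at B3LYP-D3/TZVP; the set assigned the saddle point to this reaction with a trained classifier and reports no path followed from it at a DFT level; bond orders and charges are ours, at B3LYP-D3(BJ)/def2-SVP on the data set's geometries. The calculation gives a barrier of 77.3 kcal/mol in electronic energy at B3LYP-D3/TZVP in the gas phase (above the reactant as the data set optimised it on its own). For the two sides it gives a reaction energy of 22.2 kcal/mol in electronic energy at B3LYP-D3/TZVP in the gas phase (between the molecules of the two sides, each as the data set optimised it on its own). For the way back it gives a reverse barrier of 55.1 kcal/mol in electronic energy at B3LYP-D3/TZVP in the gas phase (above the separate products, each as the data set optimised it on its own).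

Now take the guesses one at a time. On the forming bond: the blind forecast of 2.05 Å for C4-O5 at the transition state came out 0.02 Å too long, which counts as a hit. On the bond from the ethyl carbon to nitrogen: the forecast of 2.05 Å for C4-N1 came out 0.31 Å too short. On the look of the saddle point: the blind forecast that the transition state would be central holds: this is a central transition state. On the height: the blind forecast of 57.0 kcal/mol for the barrier in electronic energy at B3LYP-D3/TZVP in the gas phase (above the reactant as the data set optimised it on its own) came out 20.3 kcal/mol too low.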